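In `FC(F)[CH2:7][OH:3].C[C:9](C)=[N:6]c1ccc(Br)cc1>>FC(F)[CH:7]=[O:3].C[CH:9](C)[NH:6]c1ccc(Br)cc1`, the carbon C7 carries the oxygen O3, the hydrogen H7 and a difluoromethyl group, and O3 carries the hydrogen H3. In the other molecule, C9 carries two methyl groups and is double-bonded to N6, and N6 carries a benzene ring with a bromine atom opposite the nitrogen. Reading across the arrow, H7 passes from carbon to carbon and H3 passes from oxygen to nitrogen. H7-C7 and O3-H3 break, while H7-C9 and H3-N6 form. C7-O3 rises to a double bond, and the alcohol ends as `O=CC(F)F`. C9-N6 drops to a single bond, and the imine ends as `CC(C)Nc1ccc(Br)cc1`. The step drawn here, read from left to right, is an uncatalysed transfer of two hydrogens from an alcohol to an imine.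

The saddle point and the minima on both sides were optimised at B3LYP-D3(BJ)/def2-SVP in the gas phase. Each further level in this account is a single point on those geometries. A barrier for this step is always a barrier at some level, and three questions stay open. How high is the saddle point at the level of the geometries? What reaction energy belongs to the step? How far do these numbers differ from one level to the next?

Unless the sentence names something else, read every energy as electronic energy at B3LYP-D3(BJ)/def2-SVP in the gas phase and every barrier as measured from the separated molecules. The calculation gives a barrier of 16.2 kcal/mol at B3LYP-D3(BJ)/def2-SVP in the gas phase, in electronic energy, above the separated molecules. The step as a whole carries a 1.4 kcal/mol reaction energy at B3LYP-D3(BJ)/def2-SVP in the gas phase, in electronic energy, between the separate, relaxed molecules of the two sides.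

The first single point changes only the basis set. This single point yields a barrier of 23.8 kcal/mol at B3LYP-D3(BJ)/def2-TZVP//B3LYP-D3(BJ)/def2-SVP in the gas phase, in electronic energy, above the separated molecules. For the step as a whole there is a 3.6 kcal/mol reaction energy at B3LYP-D3(BJ)/def2-TZVP//B3LYP-D3(BJ)/def2-SVP in the gas phase, in electronic energy, between the separate, relaxed molecules of the two sides. From B3LYP-D3(BJ)/def2-SVP to B3LYP-D3(BJ)/def2-TZVP//B3LYP-D3(BJ)/def2-SVP the barrier, counted from the separated molecules, rises by 7.6 kcal/mol; both barriers are in electronic energy in the gas phase.

The next two levels keep that basis set and replace the density functional. With M06-2X/def2-TZVP comes a barrier of 29.8 kcal/mol at M06-2X/def2-TZVP//B3LYP-D3(BJ)/def2-SVP in the gas phase, in electronic energy, above the separated molecules. Beside it stands a 4.8 kcal/mol reaction energy at M06-2X/def2-TZVP//B3LYP-D3(BJ)/def2-SVP in the gas phase, in electronic energy, between the separate, relaxed molecules of the two sides. From B3LYP-D3(BJ)/def2-SVP to M06-2X/def2-TZVP//B3LYP-D3(BJ)/def2-SVP the barrier, counted from the separated molecules, rises by 13.6 kcal/mol; both barriers are in electronic energy in the gas phase.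

The last single point on these geometries yields a barrier of 27.2 kcal/mol at ωB97X-D/def2-TZVP//B3LYP-D3(BJ)/def2-SVP in the gas phase, in electronic energy, above the separated molecules. The two sides of the equation are then separated by a 2.2 kcal/mol reaction energy at ωB97X-D/def2-TZVP//B3LYP-D3(BJ)/def2-SVP in the gas phase, in electronic energy, between the separate, relaxed molecules of the two sides. From B3LYP-D3(BJ)/def2-SVP to ωB97X-D/def2-TZVP//B3LYP-D3(BJ)/def2-SVP the barrier, counted from the separated molecules, rises by 11.0 kcal/mol; both barriers are in electronic energy in the gas phase.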